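`C/[N:8]=[CH:4]/[C:3](OC(F)(F)F)=[N+:5]=[N-:1]>>C[n:8]1[cH:4][c:3](OC(F)(F)F)[n:5][n:1]1`

`C/[N:8]=[CH:4]/[CH:3]=[N+:5]=[N-:1]>>C[n:8]1[cH:4][cH:3][n:5][n:1]1`

The two reactions drawn here belong to one class: read from left to right, each is a ring closure of an alpha-diazoimine to a 1,2,3-triazole.

The trifluoromethoxy member and the hydrogen member start from the same chain: a methyl group on the imine nitrogen N8, N8 double-bonded to C4, C4 bonded to C3, and C3 carrying the diazo nitrogens, with N5 attached to it and N1 at the end. C4 has one hydrogen in each. One new bond forms in both reactions, N8-N1, and it closes the ring. Along the chain, N8-C4 drops to a single bond, C4-C3 rises to a double bond and C3-N5 drops to a single bond. The one change between the members is the group on C3. The hydrogen member has a plain hydrogen there; the trifluoromethoxy member has an oxygen on C3, and that oxygen carries a carbon with three fluorines. C3 is no end of the new bond: it stands one atom away from each end, with C4 between it and N8 and N5 between it and N1. It is, however, an end of C4-C3. Each product is a triazole, a five-membered ring of three nitrogens and two carbons. The methyl group stays on N8, and the group on C3 stays where it was.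

At 1.0 kcal/mol or less a gap counts as too close to call; the barriers are given in electronic energy, all of them at B3LYP-D3(BJ)/def2-SVP; the geometries come from the gas phase for both media; the zero of both barriers is the reactant at its lowest located minimum.

In the gas phase one finds a barrier of 5.7 kcal/mol for the trifluoromethoxy member and of 7.9 kcal/mol for the hydrogen member; the trifluoromethoxy member's is the lower by 2.2 kcal/mol.

For the trifluoromethoxy member the barrier in a conductor-like polarizable continuum model of acetonitrile is 5.6 kcal/mol, for the hydrogen member it is 8.3 kcal/mol; the trifluoromethoxy member's is the lower by 2.7 kcal/mol.

With the change of medium the trifluoromethoxy member's barrier moves by -0.1 kcal/mol and the hydrogen member's by +0.4 kcal/mol; with its sign, as the hydrogen member's barrier less the trifluoromethoxy member's, the gap reads +2.2 kcal/mol and then +2.7 kcal/mol: a move of 0.5 kcal/mol.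

With 31 pairs of 31 reactions of this class counted, the same change of medium moves a barrier by 0.4 kcal/mol in the median and a pair's gap by 0.6 kcal/mol, sizes without sign; eight of ten gaps move by 0.9 kcal/mol or less; among the 18 pairs with a called gap in the gas phase the order is the same in the conductor-like model of acetonitrile for 14, the other way round for none and too close to call for 4; this pair is one of those counted.

Turning to a further pair of the class, the gap in the gas phase stands for the gap in the conductor-like model of acetonitrile, give or take 0.9 kcal/mol in eight cases of ten; a barrier's own median move, 0.4 kcal/mol, does not exceed a gap's 0.6 kcal/mol; these numbers are on the change of medium alone, not on how true the continuum model is.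

This pair's gap moves by 0.5 kcal/mol, within the allowance of 0.9 kcal/mol; the trifluoromethoxy member has the lower barrier in the gas phase and in the conductor-like model of acetonitrile alike: the order holds.

How often such an estimate holds was counted on some computed cases of the class; for further cases it may hold less often.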